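Look at what sits on the atoms that react in this step: `Fc1c(F)c(F)c([N:4]=[N+:9]=[N-:8])c(F)c1F.FC(F)(F)[C:6]#[CH:7]>>Fc1c(F)c(F)c(-[n:4]2[n:9][n:8][cH:7][c:6]2C(F)(F)F)c(F)c1F`. What do the two molecules on the left carry? One is `[N-:8]=[N+:9]=[N:4]c1c(F)c(F)c(F)c(F)c1F`, pentafluorophenyl azide. It has a chain of three nitrogens, N4, N9 and N8, and N4 is bonded to a six-membered carbon ring. Every other carbon of that ring bears a fluorine, five in all, and these include the two ring carbons right next to the one that holds N4. N9, in the middle of the chain, carries a formal plus charge, and N8, at the open end, a formal minus charge. Neither of these two nitrogens has a substituent. The other molecule is `[CH:7]#[C:6]C(F)(F)F`, with two carbons joined by a triple bond. C6 bears the trifluoromethyl group and C7 bears one hydrogen.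

The step drawn here, read from left to right, is a 1,3-dipolar cycloaddition of an azide to an alkyne.

Which bonds have to change? Two bonds form, N4-C6 and N8-C7, and no bond breaks. Which end of the alkyne meets which end of the azide? As drawn, C6, the carbon with the trifluoromethyl group, bonds to N4, the nitrogen with the pentafluorophenyl group. C7, the carbon with the hydrogen, bonds to N8, the open end of the chain.

Now read the product, `Fc1c(F)c(F)c(-[n:4]2[n:9][n:8][cH:7][c:6]2C(F)(F)F)c(F)c1F`. It is a triazole, a ring of five atoms with three nitrogens and two carbons. Going round it you meet N4, N9, N8, C7 and C6, and C6 closes back onto N4. The pentafluorophenyl group on N4 and the trifluoromethyl group on C6 therefore stand on neighbouring ring atoms, and the hydrogen on C7 stands next to N8.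

What about the bonds that were already there? C6-C7 is a triple bond in the alkyne and a ring bond in the product. N4-N9 and N9-N8 are drawn as double bonds in the azide and are ring bonds in the product too. In all of them the bond order goes down over the step.

How far along are the two new bonds at the saddle point? To answer that, the path of this step was followed from the saddle point down to both ends.

How far a bond has come means the share that it has made of its change in Wiberg bond order between the path's two ends; energies are electronic, at B3LYP-D3(BJ)/def2-SVP, in the gas phase, counted from the complex of the two partners. This step's barrier is 17.7 kcal/mol and its reaction energy -65.1 kcal/mol. At the saddle point N4-C6 measures 2.21 Å (bond order 0.25) and N8-C7 measures 2.12 Å (bond order 0.32). The 145 steps of its class, computed alike, have a median of 22% for how far the two forming bonds have come at the saddle point, and eight of ten lie between 21% and 24%; here it is 22% on the mean: this step lies at that median. Of these steps the half with a reaction energy of -66.6 kcal/mol or under has its saddle points at a median of 21%, the other half at 22%: in this class the two halves do not part clearly; this step is of the less downhill half. Its class beside two others computed alike, in the order of their median reaction energies; each gives that median and the median of how far the bonds have come at the saddle points: this step's own class, 145 steps: -66.6 kcal/mol, 22%; 174 steps of the kind a 6 pi electrocyclic ring closure: -22.7 kcal/mol, 40%; 73 steps of the kind a 1,5-shift of an acyl group between the two oxygens of an enol ester of a 1,3-dicarbonyl compound: +0.3 kcal/mol, 50%.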